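What do we mean by "the barrier" if one saddle point can be quoted as several different numbers?

Let us start with the bonds that have to be made and broken in `C1CC([C@H:6]2[CH:1]=[N:9][CH2:7]2)C1>>C1CC(/[CH:6]=[CH:1]\[N:9]=[CH2:7])C1`. C6-C7 breaks. C6-C1 rises to a double bond, N9-C7 rises to a double bond, and C1-N9 drops to a single bond. The four-membered ring that holds the nitrogen opens into a chain, and the all-carbon four-membered ring is carried along unchanged.

The step drawn here, read from left to right, is a four-electron ring opening of a 1-azetine.

That gives us three questions to keep apart. How high is the saddle point between these two structures? How does the number move with the kind of energy we quote? And how does it move with the method and the medium?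

We need a fixed reference before any number can mean something. Energies are given in electronic energy at ωB97M-V/def2-TZVP//B3LYP-D3(BJ)/def2-SVP in the gas phase, unless something else is named, and a barrier is counted from the reactant at its lowest located minimum. On that footing, the calculation gives the ring opening a 39.7 kcal/mol barrier in electronic energy above the reactant at its lowest located minimum at ωB97M-V/def2-TZVP//B3LYP-D3(BJ)/def2-SVP in the gas phase.

Now let us walk from one kind of energy to the next, keeping the same structures. The next rung is a 38.0 kcal/mol barrier in electronic energy with zero-point energy above the reactant at its lowest located minimum at ωB97M-V/def2-TZVP//B3LYP-D3(BJ)/def2-SVP in the gas phase. Then comes a 37.9 kcal/mol barrier in enthalpy above the reactant at its lowest located minimum at ωB97M-V/def2-TZVP//B3LYP-D3(BJ)/def2-SVP in the gas phase.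

The free energy of activation is the Gibbs free energy of the saddle point minus that of the reactant, the quantity that enters a rate constant.

For this step, the calculation has a 38.1 kcal/mol barrier in free energy (harmonic, 1 atm) above the reactant at its lowest located minimum at ωB97M-V/def2-TZVP//B3LYP-D3(BJ)/def2-SVP in the gas phase. A change of standard state brings a 38.1 kcal/mol barrier in free energy (harmonic, 1 M) above the reactant at its lowest located minimum at ωB97M-V/def2-TZVP//B3LYP-D3(BJ)/def2-SVP in the gas phase. The treatment of the low modes brings a 38.0 kcal/mol barrier in free energy (low modes after Grimme, 1 atm) above the reactant at its lowest located minimum at ωB97M-V/def2-TZVP//B3LYP-D3(BJ)/def2-SVP in the gas phase, and with both changes the step has a 38.0 kcal/mol barrier in free energy (low modes after Grimme, 1 M) above the reactant at its lowest located minimum at ωB97M-V/def2-TZVP//B3LYP-D3(BJ)/def2-SVP in the gas phase.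

The same walk can be taken on the method that produced the geometries. There, going from electronic energy to electronic energy with zero-point energy at B3LYP-D3(BJ)/def2-SVP in the gas phase lowers the barrier, counted from the reactant at its lowest located minimum, by 1.8 kcal/mol. Likewise, going from electronic energy to enthalpy at B3LYP-D3(BJ)/def2-SVP in the gas phase lowers the barrier, counted from the reactant at its lowest located minimum, by 1.8 kcal/mol. For the harmonic treatment, going from electronic energy to free energy (harmonic, 1 atm) at B3LYP-D3(BJ)/def2-SVP in the gas phase lowers the barrier, counted from the reactant at its lowest located minimum, by 1.6 kcal/mol. For the Grimme treatment, going from electronic energy to free energy (low modes after Grimme, 1 atm) at B3LYP-D3(BJ)/def2-SVP in the gas phase lowers the barrier, counted from the reactant at its lowest located minimum, by 1.7 kcal/mol.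

Next, hold the structures still and change only the method used for the energy. Keeping the structures of the saddle point and of the minima on both sides as B3LYP-D3(BJ)/def2-SVP gave them, the barrier in electronic energy above the reactant at its lowest located minimum in the gas phase is 36.5 kcal/mol at B3LYP-D3(BJ)/def2-SVP, 39.4 kcal/mol at M06-2X/def2-TZVP, 41.1 kcal/mol at ωB97X-D/def2-TZVP and 39.7 kcal/mol at ωB97M-V/def2-TZVP. Taking the methods one at a time, set against B3LYP-D3(BJ)/def2-SVP, M06-2X/def2-TZVP//B3LYP-D3(BJ)/def2-SVP raises the barrier, counted from the reactant at its lowest located minimum, by 2.9 kcal/mol, both in electronic energy in the gas phase. In the same comparison, set against B3LYP-D3(BJ)/def2-SVP, ωB97X-D/def2-TZVP//B3LYP-D3(BJ)/def2-SVP raises the barrier, counted from the reactant at its lowest located minimum, by 4.6 kcal/mol, both in electronic energy in the gas phase.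

Last comes the medium, treated with four continuum models. Going from the gas phase to a conductor-like polarizable continuum model of acetonitrile at B3LYP-D3(BJ)/def2-SVP, in electronic energy, moves the barrier, counted from the reactant at its lowest located minimum, by 0.5 kcal/mol, which counts as about the same. With the other model of that solvent, going from the gas phase to the SMD (solvation model based on density) continuum model of acetonitrile at B3LYP-D3(BJ)/def2-SVP, in electronic energy, raises the barrier, counted from the reactant at its lowest located minimum, by 1.3 kcal/mol. For the second solvent, going from the gas phase to a conductor-like polarizable continuum model of toluene at B3LYP-D3(BJ)/def2-SVP, in electronic energy, moves the barrier, counted from the reactant at its lowest located minimum, by 0.3 kcal/mol, which counts as about the same. Its other model completes the set: going from the gas phase to the SMD (solvation model based on density) continuum model of toluene at B3LYP-D3(BJ)/def2-SVP, in electronic energy, moves the barrier, counted from the reactant at its lowest located minimum, by 0.8 kcal/mol, which counts as about the same.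

And where does the step lead? It has a -7.0 kcal/mol reaction energy in electronic energy between the minima at the two ends of the path at B3LYP-D3(BJ)/def2-SVP in the gas phase. It also has a -2.5 kcal/mol reaction energy in electronic energy between the minima at the two ends of the path at ωB97M-V/def2-TZVP//B3LYP-D3(BJ)/def2-SVP in the gas phase.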